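Let us put the drawn structures on the board: `O(C[C:3]#[CH:9])C1C(c2ccccc2/C(=N/c2ccc(C)cc2)C=1)=O.C1([N:4]=[N+:5]=[N-:2])CCCCC1>>C1CCCCC1[n:4]1[n:5][n:2][c:3](COC2=C/C(=N\c3ccc(C)cc3)c3c(C2=O)cccc3)[cH:9]1`. We read the left side atom by atom. In the substrate, C3 and C9 are the two alkyne carbons. C9 is the terminal one and carries the hydrogen. C3 is joined through a methylene group to the ether oxygen on the ring. The cyclohexyl azide has its ring on N4, with N5 in the middle and N2 as the terminal nitrogen. On the right, C9-N4 and C3-N2 are new bonds, and C3, C9, N4, N5 and N2 make up the triazole ring. The drawing shows a cycloaddition of an azide to a terminal alkyne that gives the 1,4-triazole.

Before we open the calculation, let us hear what a forecaster made of this. The forecaster had the drawings, the changing bonds, the method and what was asked, and no number. The forecaster expected the azide to bend from linearity and the alkyne to bend its substituents back, and it thought this distortion would be the main cost. The forecaster reasoned that the ether oxygen one carbon removed from the alkyne would make it only slightly electron-poor. It thought the quinone imine unit too far away to act on the reacting atoms. The forecaster judged the cyclohexyl group to give a plain alkyl azide with no activation. The forecaster concluded that the barrier should sit close to the value for a parent alkyl azide and alkyne. It expected contact between the partners to be partly lost at the saddle point, and it thought this would add some height.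

For the lengths, the forecaster reasoned that the terminal nitrogen N2 would be unhindered and would carry the larger orbital coefficient (true of an azide's LUMO, but wrong for its HOMO, which is larger on the substituted N4). It expected C3-N2 to be the shorter forming bond on that account. The forecaster thought the cyclohexyl ring would encumber N4 and make it less nucleophilic, though N4 is in fact the azide's nucleophilic end. It expected C9-N4 to be the longer of the two.

Now we turn to the calculation. OrbMol v2 (a neural network potential) yielded the energies and geometries. The potential was trained to match ωB97M-V/def2-TZVPD. A small network taught on like steps at the potential's target DFT level corrected both geometries and energies. One convention goes in the corner of the board: the measure is gas-phase electronic energy, from the complex of the two partners. Across the whole step we write down a -74.3 kcal/mol reaction energy, between the two end minima. For the climb itself we have a barrier of 21.1 kcal/mol. The blind guess of 22.0 kcal/mol for the barrier lies 0.9 kcal/mol over the calculated value. One arrangement and conformer of the partners was followed, and a lower one is not ruled out.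

Next we look at the bonds among the reacting atoms. Wiberg bond orders and charges were taken from GFN2-xTB. The alkyne carbons show a C9-C3 bond order of 2.59 at the saddle, and the azide shows an N4-N5 bond order of 1.48 and an N5-N2 bond order of 2.09. The new bonds carry a C9-N4 bond order of 0.26 and a C3-N2 bond order of 0.25.

For scale we note C9-N4 of length 1.35 Å at the path's product end and C3-N2 at 1.36 Å at the end of the path. Beside these we set the optimised saddle point, which has C9-N4 of length 2.11 Å at the saddle point. The forecast of 2.24 Å for C9-N4 is 0.13 Å longer than the calculated value. The other new bond appears as C3-N2 at 2.18 Å at the saddle point. The guess of 2.13 Å for C3-N2 is 0.05 Å shorter than the calculated value. The guess that C3-N2 would be the shorter forming bond did not hold, as C9-N4 is the shorter at this saddle point.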